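`C#[C:6][CH2:2][N:4](C)[C:9](C)=O`

Four atoms make up the ring in which the bonds change: C2, N4, C9 and C6. In the reactant `C#[C:6][CH2:2][N:4](C)[C:9](C)=O` three of its sides are bonds as drawn. The methylene carbon C2 holds the alkyne carbon C6 on one hand and the amide nitrogen N4 on the other, and N4 holds the acetyl carbon C9. The fourth side, between C9 and C6, is open. To reach `C[N:4]=[CH2:2]` and `C#[C:6][C:9](C)=O`, C9-C6 forms, C2-C6 breaks and N4-C9 breaks, while C2-N4 rises to a double bond. In plain terms the acetyl group and the alkynyl group are joined to each other, and the methylene and the nitrogen with its methyl group are left as an imine.

What does the ring look like at the saddle point, and which of the changing bonds has come how far there?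

The energies are electronic energies at B3LYP-D3/TZVP in the gas phase, each side as the set optimised it, each molecule on its own: the energies and the saddle point come from the RGD1 data set, which assigned the saddle point to this reaction with a trained classifier and reports no path followed from it at a DFT level. Ours are the bond orders (Wiberg, IAO basis) and the IAO charges, at B3LYP-D3(BJ)/def2-SVP on the set's geometries.

The optimised saddle point shows 2.30 Å for C9-C6 and 2.53 Å for C2-C6 and 1.58 Å for N4-C9 at the transition state. For the two bonds that the alkyne carbon trades, the bond orders say that at the transition state, C9-C6 is less advanced than C2-C6. For the two bonds that break, C2-C6 is further along than N4-C9 at the transition state. In shares of the change, C2-C6 has made 89% of its change in bond order at the transition state, and N4-C9 has made 36% of its change in bond order. How does the bond between the methylene carbon and the nitrogen stand in this picture? The calculation has C2-N4 with a bond order of 1.67. Averaged over the ring, the three forming and breaking bonds have made 51% of their change in bond order on average, and the saddle point is central.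

How high is the climb to such a four-membered arrangement? The computed result is an 83.0 kcal/mol barrier above the reactant. How do the two sides compare? The step comes out with a reaction energy of 32.7 kcal/mol. For the back reaction, imine plus ynone, that leaves a reverse barrier of 50.3 kcal/mol above the separate products.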